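The forecaster thought first of a loss of carbon monoxide from `CO[C:9](=[O:3])[CH:5]=[O:7]`. It pictured the formyl hydrogen H5 handed from C5 to the ester carbonyl oxygen O3 within a ring of four atoms.

What can be read off the drawing itself? In the labelled reactant `CO[C:9](=[O:3])[CH:5]=[O:7]`, C9 bears the methoxy group and the doubly bonded O3, and it is bonded to C5, which bears H5 and O7. On the product side stand `[O+:7]#[C-:5]` and `C[O+]=[C-:9][OH:3]`. So O3-H5 forms, while C9-C5 breaks and C5-H5 breaks.

How high should the barrier be? The forecaster reasoned from related fragmentations of neighbouring carbonyl groups that give carbon monoxide and a hydroxy carbene. It expected the methoxy group to steady the developing carbene centre at C9 with a lone pair, so that the barrier should sit toward the low side of that family.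

How long should the breaking bonds be at the saddle point? The forecaster argued that the formyl group would have to turn for H5 to reach O3, and that this should demand a well stretched C9-C5. It expected H5 to sit between C5 and O3, with C5-H5 clearly lengthened against an ordinary bond of its kind.

Where should the transition state lie? The forecaster reasoned that so costly a carbene should make the transition state look like the products, and it guessed late.

The data set of Grambow, Pattanaik and Green gives the saddle point and the energies at ωB97X-D3/def2-TZVP: electronic energies in the gas phase, each side as the set optimised it, the molecules of a side together as one complex. Ours, at B3LYP-D3(BJ)/def2-SVP on the set's geometries, are the bond orders (Wiberg, IAO basis), the IAO charges and any energy named at that level. The set checked that the motion of the imaginary mode fits the bonds that change, and it reports no path followed down from the saddle point.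

What does the carbon-carbon bond look like? The optimised structures show a C9-C5 distance of 1.53 Å in the reactant and a C9-C5 distance of 2.02 Å at the transition state. For this bond, the forecast of 2.05 Å for C9-C5 came out 0.03 Å too long, which counts as a hit.

And the bond from C5 to the hydrogen? Here the geometries have a C5-H5 distance of 1.11 Å in the reactant and a C5-H5 distance of 1.37 Å at the transition state. The forecast of 1.30 Å for C5-H5 came out 0.07 Å too short, which counts as a hit.

Where is H5 with respect to O3? The saddle point has an O3-H5 distance of 1.24 Å, to be set beside an O3-H5 distance of 0.97 Å in the products' complex.

What do the energies say? The calculation finds a 41.0 kcal/mol reaction energy. The way back has a 22.1 kcal/mol reverse barrier above the products' complex. In the forward direction there is a barrier above the reactant that comes to 63.1 kcal/mol. On that height: the blind forecast of 57.0 kcal/mol for the barrier came out 6.1 kcal/mol too low.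

How far has each bond come in bond order? On the new bond and the carbon-carbon bond: O3-H5 has made 47% of its change in bond order at the transition state, and C9-C5 has made 47% of its change in bond order. For the third, C5-H5 has made 49% of its change in bond order. At the transition state, O3-H5, C9-C5 and C5-H5 are about equally far along, and the analysis assigns a synchronicity of 0.99 at the transition state.

As to the place of the saddle point between the two sides, the blind forecast that the transition state would be late does not hold: the transition state is central.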